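Read the drawing for the groups at the reacting atoms: `COC[C:4]([CH:6]=[CH2:7])=[N+:2]=[N-:9]>>COC[C:4]1=[CH:6][CH2:7][N:9]=[N:2]1`. The step drawn here, read from left to right, is a 1,5-electrocyclisation of a vinyldiazo compound to a 3H-pyrazole. A methoxymethyl group sits on C4, the diazo carbon of the reactant `[CH2:7]=[CH:6][C:4](COC)=[N+:2]=[N-:9]`, and the vinyl group on that same carbon ends in C7, an unsubstituted methylene end. The diazo unit of this open-chain molecule ends in N9, with a formal negative charge there and a formal positive charge on N2. The product `COC[C:4]1=[CH:6][CH2:7][N:9]=[N:2]1` is a five-membered ring with two adjacent nitrogens in it and no formal charges. The one new bond on the product side is C7-N9: the methylene end of the vinyl group is joined to the terminal nitrogen of the diazo unit, so the chain closes on itself. No bond between two atoms is gone on the product side. The C7-C6 and C4-N2 bonds drop to single bonds, and the C6-C4 bond rises to a double bond. The level is B3LYP-D3(BJ)/def2-SVP in the gas phase, for geometries and harmonic frequencies too; a reaction energy here is the product side's energy less the reactant side's, taken between the reactant and the product, each at its lowest located minimum; throughout this class one molecule becomes another; free energies are for ideal gases at 298.15 K, each species at 1 atm. The correction of this step is +2.0 kcal/mol: its reaction energy is -6.9 kcal/mol in electronic energy and -4.9 kcal/mol in free energy. The entropy term alone comes to +1.8 kcal/mol: as many molecules leave as entered, and what changes is mostly vibration; the remaining +0.2 kcal/mol of the correction comes from zero-point energy and thermal enthalpy. Class aside, over 14,077 computed steps in which one molecule becomes another, none larger than 26 non-hydrogen atoms, the corrections centre on a median of 0.0 kcal/mol, with four in five between -1.7 kcal/mol and +2.8 kcal/mol; so a step of no known class is estimated by its electronic reaction energy unchanged, with 2.8 kcal/mol as the margin. For the 97 steps counted in this class alone the correction has a median of +1.8 kcal/mol and spans +1.0 kcal/mol to +2.4 kcal/mol in four cases of five; the step told here stands inside that range. The reaction energy in free energy of a further step of this class is estimated by its electronic reaction energy plus 1.8 kcal/mol, the margin being 0.8 kcal/mol (how far that range reaches from its median); a margin here is on the correction alone, not on the reaction energy's own accuracy. Worked on this step, the rule by the count of molecules keeps -6.9 kcal/mol; computed: -4.9 kcal/mol; 2.0 kcal/mol apart, inside the count's margin of 2.8 kcal/mol. With the class's median instead, -6.9 kcal/mol plus 1.8 kcal/mol makes -5.1 kcal/mol, 0.2 kcal/mol away from the computed -4.9 kcal/mol, inside the class's margin of 0.8 kcal/mol; the nearer estimate is the class's. B3LYP-D3(BJ)/def2-SVP puts this step's electronic reaction energy too high: on the same geometries ωB97M-V/def2-TZVP gives -14.7 kcal/mol.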